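`C[N+:2](=[CH2:9])[N-:7]C(=O)C(F)(F)F.c1cc([C:8]#[CH:3])ccn1`

The bonds to make are C9-C3 and N7-C8, and none has to break outright, in the reaction `C[N+:2](=[CH2:9])[N-:7]C(=O)C(F)(F)F.c1cc([C:8]#[CH:3])ccn1>>C[N:2]1[CH2:9][CH:3]=[C:8](c2ccncc2)[N:7]1C(=O)C(F)(F)F`.

As drawn, from left to right, this step is a 1,3-dipolar cycloaddition of an azomethine imine to an alkyne.

What does the azomethine imine bring? In `C[N+:2](=[CH2:9])[N-:7]C(=O)C(F)(F)F`, C9 is a methylene end, doubly bonded to N2. N2 carries the formal positive charge and a methyl group, and it is singly bonded to N7. N7 carries the formal negative charge and a trifluoroacetyl group.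

What does the alkyne bring? In `c1cc([C:8]#[CH:3])ccn1`, C3 and C8 are joined by a triple bond. C3 bears one hydrogen. C8 bears a pyridine ring, attached at the ring position opposite the ring nitrogen.

Which end meets which? The methylene carbon C9 bonds to C3, the alkyne carbon with the hydrogen, and N7 bonds to C8, the alkyne carbon with the pyridine ring.

What becomes of the multiple bonds? C9-N2 drops to a single bond. C3-C8, a triple bond in the alkyne, stands as a double bond in the product `C[N:2]1[CH2:9][CH:3]=[C:8](c2ccncc2)[N:7]1C(=O)C(F)(F)F`.

What ring do the two molecules make? The product has a ring of five atoms: N2, C9, C3, C8 and N7, with N2 and N7 as neighbours. Neither nitrogen of that ring carries a formal charge.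

A barrier is counted from the separated molecules; no structure was relaxed in a solvent model: each such model acts on the gas-phase geometries as they are; the barriers told here are electronic energies, all at B3LYP-D3(BJ)/def2-SVP. This step's barrier stands at 2.8 kcal/mol in the gas phase and at 4.7 kcal/mol in a conductor-like polarizable continuum model of acetonitrile, a shift of +1.9 kcal/mol with the change of medium. In the class as counted, 187 steps, the shifts centre on a median of +3.1 kcal/mol, with eight of ten inside +1.7 kcal/mol to +5.7 kcal/mol; this step, itself counted, lies within that span. Where a further step of this class comes in, the class's rule gives that step's barrier in the conductor-like model of acetonitrile as the one in the gas phase plus 3.1 kcal/mol, plus or minus 2.6 kcal/mol (so far does the span reach from its median); the margin tells how well the one medium's barrier can stand in for the other's, nothing on the continuum model's accuracy; more than half of the median shift is margin here (2.6 kcal/mol of 3.1 kcal/mol): the direction carries to a further step, the size much less so. This step's barrier by the rule is 2.8 kcal/mol plus 3.1 kcal/mol, which is 5.9 kcal/mol; the barrier computed in the conductor-like model of acetonitrile is 4.7 kcal/mol, and that leaves 1.2 kcal/mol, inside the margin; with nothing added the gap would be 1.9 kcal/mol. B3LYP-D3(BJ)/def2-SVP puts this step's gas-phase barrier too low: on the same geometries ωB97M-V/def2-TZVP gives 10.7 kcal/mol.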